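`Fc1cc(F)cc([C:8]#[N+:1][CH-:9][C:6]2=[C:10]([CH3:5])CCC2)c1`

The one position I vary is the group on C8. Four groups go there: 3,5-difluorophenyl, 4-bromophenyl, 4-chlorophenyl and pentafluorophenyl. Everything else stays put. I take the 3,5-difluorophenyl member as my working drawing: `Fc1cc(F)cc([C:8]#[N+:1][CH-:9][C:6]2=[C:10]([CH3:5])CCC2)c1>>Fc1cc(F)cc(/[CH:8]=[N:1]/[CH:9]=[C:6]2/CCC[C:10]2=[CH2:5])c1`.

What do I see? The reactant carries a five-membered carbon ring with one double bond in it. That double bond joins C6 and C10. C10 bears a methyl group, and C5 is its carbon. C6 bears C9, a carbon with one hydrogen and a formal negative charge. C9 is bonded to N1, which has a formal positive charge. N1 is triple-bonded to C8, and C8 bears the phenyl ring. I read the whole chain off in order: C5, C10, C6, C9, N1, C8.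

Now the bonds. H5 is bonded to C5 in the reactant and to C8 in the product. So H5-C5 breaks and H5-C8 forms. That is the drawn change in all four members, and I commit to it. The chain between them has to reorganise as well. C5-C10 rises to a double bond, which leaves a methylene end on the ring. C10-C6 drops to a single bond. C6-C9 rises to a double bond. The carbon-nitrogen triple bond ends as a double bond, now between a carbon with a hydrogen and the nitrogen. The product as drawn has no formal charges left. One hydrogen has moved, and the whole chain has been redrawn.

Where do the members differ? Only on the phenyl ring attached to C8. C8 is the atom that takes up H5, so the variation stands right beside a reacting atom. Now I look at each ring in turn. The reactant `CC1=C([CH-][N+]#Cc2ccc(Br)cc2)CCC1` has one bromine, on the ring carbon opposite the attachment. The reactant `CC1=C([CH-][N+]#Cc2ccc(Cl)cc2)CCC1` has one chlorine at that same place. Those two make my first group: a single halogen, opposite the attachment. The reactant `CC1=C([CH-][N+]#Cc2cc(F)cc(F)c2)CCC1` has two fluorines, at the two meta places, with hydrogens on the ring carbons next to the attachment. The reactant `CC1=C([CH-][N+]#Cc2c(F)c(F)c(F)c(F)c2F)CCC1` has fluorine on all five free ring carbons, the two next to the attachment included. Those two make my second group: fluorine alone, two or five atoms of it.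

That gives me my questions. How high is the climb for H5 on its way from C5 to C8? Does the climb change with the group on C8? Do my two groups stay apart in the order? I need energies for that, so I fix the ground. The setting, unless another is named: electronic energy, ωB97M-V/def2-TZVP//B3LYP-D3(BJ)/def2-SVP, the gas phase, with a barrier measured from the reactant at its lowest located minimum.

For the four groups the climb comes out in rising order of the barrier in electronic energy above the reactant at its lowest located minimum at ωB97M-V/def2-TZVP//B3LYP-D3(BJ)/def2-SVP in the gas phase: the 3,5-difluorophenyl member, 17.3 kcal/mol, and the 4-bromophenyl member, 17.6 kcal/mol, and the pentafluorophenyl member, 17.9 kcal/mol, and the 4-chlorophenyl member, 18.0 kcal/mol, about the same. Across the series that amounts to a range of 0.7 kcal/mol between the lowest and the highest value of the barrier in electronic energy above the reactant at its lowest located minimum at ωB97M-V/def2-TZVP//B3LYP-D3(BJ)/def2-SVP in the gas phase in the series. A second span stands beside it: a range of 1.1 kcal/mol between the lowest and the highest value of the barrier in electronic energy above the reactant at its lowest located minimum at B3LYP-D3(BJ)/def2-SVP in the gas phase in the series.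

I go on to one other quantity, the energy of the whole change. How does the end point of the path move from group to group? The calculation places the products in rising order of the reaction energy in electronic energy between the reactant and the product, each at its lowest located minimum at ωB97M-V/def2-TZVP//B3LYP-D3(BJ)/def2-SVP in the gas phase: the 3,5-difluorophenyl member, -25.3 kcal/mol, and the 4-bromophenyl member, -24.8 kcal/mol, and the 4-chlorophenyl member, -24.8 kcal/mol, about the same; the pentafluorophenyl member, -23.5 kcal/mol.

I leave the energies now and go to the saddle point itself. How far has each of the two bonds come there? I fix one term for this: by bond order is meant the Wiberg bond order in the IAO basis, at B3LYP-D3(BJ)/def2-SVP.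

I start with my working drawing. H5-C8 has covered 42% of the way to its product bond order at the transition state of the 3,5-difluorophenyl member, and H5-C5 has covered 44% of the way to its product bond order. Does H5 leave one carbon at the pace at which it reaches the other? H5-C5 and H5-C8 are about equally far along at the transition state of the 3,5-difluorophenyl member.

Next I take the other member of the fluorine group, the one with fluorine beside the attachment. H5-C8 has covered 44% of the way to its product bond order at the transition state of the pentafluorophenyl member, and H5-C5 has covered 45% of the way to its product bond order. I ask the same question of it. H5-C5 and H5-C8 are about equally far along at the transition state of the pentafluorophenyl member.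

The two single-halogen members come next, bromine and then chlorine. In the optimised saddle point of the bromine case, the two forming and breaking bonds have made 44% of their change in bond order on average at the transition state of the 4-bromophenyl member. For the chlorine case, the two forming and breaking bonds have made 44% of their change in bond order on average at the transition state of the 4-chlorophenyl member. I check the two bonds in each of them. At the transition state of the 4-bromophenyl member, H5-C5 and H5-C8 are about equally far along. At the transition state of the 4-chlorophenyl member, H5-C5 and H5-C8 are about equally far along.

One number can carry that evenness for each member. How evenly do the two bonds change? For the fluorine group I find a synchronicity of 0.99 at the transition state of the 3,5-difluorophenyl member and a synchronicity of 0.99 at the transition state of the pentafluorophenyl member. The single-halogen group shows a synchronicity of 0.98 at the transition state of the 4-bromophenyl member and a synchronicity of 0.98 at the transition state of the 4-chlorophenyl member.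

One question is left. Where on the path from reactant to product does the saddle point stand? The transition state is central in all four members.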